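`CC(=O)O[C:4]([CH:2]=[CH2:1])=[CH2:6].NC(=O)[CH:7]=[CH2:5]`

On seeing the two structures, the forecaster thought of a ring closure in which an occupied orbital of the four-carbon unit would meet an empty orbital of the alkene. The forecaster reasoned that the ester oxygen on C4 should feed electron density into the four-carbon unit, and that the amide carbonyl should draw density away from the alkene. It reasoned that this donation should put the largest orbital weight on C6, and that the pull of the amide should be felt most strongly at C5. From that pairing the forecaster expected C6-C5 to be the shorter of the two new contacts at the saddle point, with C1-C7 expected to be the longer one. The forecaster judged the acetate to be a weaker donor than an alkoxy group, so the difference between the two lengths should be moderate. For the barrier, the forecaster argued that the amide should help only to a limited degree, so that the climb should lie under that of an unactivated pair and over that of strongly activated partners. Both new contacts were expected to remain long beside ordinary single bonds, the four-carbon unit was expected to keep its conjugation, and so the forecaster expected an early transition state.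

What has to be known before any of this can be weighed? To begin with, who is who: partner A is `[CH2:1]=[CH:2][C:4](=[CH2:6])OC(C)=O`, which bears C1, C2, C4 and C6, and partner B is `[CH2:5]=[CH:7]C(N)=O`, which bears C5 and C7. The drawn structures then fix the bookkeeping. C1-C7 forms and C6-C5 forms, and a six-membered carbocycle results in `CC(=O)O[C:4]1=[CH:2][CH2:1][C@H:7](C(N)=O)[CH2:5][CH2:6]1`. C2-C4 rises to a double bond. C1-C2 drops to a single bond, C4-C6 drops to a single bond, and C7-C5 drops to a single bond. At the saddle point the reacting atoms form a ring of six, in the exo arrangement. Whether an intermediate interrupts the closure is a fair question, and the path runs in one stage. The optimised saddle point has a single imaginary frequency of 461i cm-1.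

How long is each new contact there? Take the contact at the unsubstituted end of partner A, where the optimised structure has C1-C7 measuring 2.41 Å at the transition state. The forecast of 2.42 Å for C1-C7 is 0.01 Å longer than the calculated value and counts as a hit. At the other contact, which ends on the methylene carbon next to C4, the calculation finds C6-C5 measuring 2.12 Å. On that length, the forecast of 2.18 Å for C6-C5 is 0.06 Å longer than the calculated value and counts as a hit. For scale, the closed ring has C1-C7 measuring 1.56 Å at the product end of the path and C6-C5 measuring 1.54 Å.

Lengths alone do not tell how much bonding has been built. A definition is needed here: by bond order is meant the Wiberg bond order in the IAO basis, by charge the IAO charge, at B3LYP-D3(BJ)/def2-SVP. With that settled, the saddle point shows a C1-C7 bond order of 0.28 at the transition state and a C6-C5 bond order of 0.42. Set against the whole change that each bond undergoes, C1-C7 stands at 29% of its change in bond order, and C6-C5 stands at 42% of its change in bond order. For the pair, the two forming bonds have made 35% of their change in bond order on average. As to where the saddle point lies along the path, the blind forecast that the transition state would be early holds: this is an early transition state.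

How high is the climb, and from where is it counted? The convention comes before the number: barriers are counted from the separated molecules; unless something else is named they are given in electronic energy, in the gas phase, at ωB97M-V/def2-TZVP//B3LYP-D3(BJ)/def2-SVP. What does the closure pay back? The computed energies give a reaction energy of -51.9 kcal/mol in electronic energy between the separate, relaxed molecules of the two sides at ωB97M-V/def2-TZVP//B3LYP-D3(BJ)/def2-SVP in the gas phase. What does the climb consist of? At the level of the geometry, the 18.8 kcal/mol of electronic energy to distort partner A, the 8.8 kcal/mol of electronic energy to distort partner B and the electronic interaction energy of -18.9 kcal/mol between them add up to the barrier of 8.7 kcal/mol in electronic energy above the separated molecules at B3LYP-D3(BJ)/def2-SVP in the gas phase. The remaining question is the height at the level that the convention names, and there the calculation arrives at a barrier in electronic energy above the separated molecules at ωB97M-V/def2-TZVP//B3LYP-D3(BJ)/def2-SVP in the gas phase that comes to 14.4 kcal/mol. Against that number, the blind forecast of 18.0 kcal/mol for the barrier in electronic energy above the separated molecules at ωB97M-V/def2-TZVP//B3LYP-D3(BJ)/def2-SVP in the gas phase lies 3.6 kcal/mol over the calculated value.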